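Which bonds form and break in `C=[C:9](N)[c:5]1[nH]cc[n:8]1>>C=[C:9](N)[n:8]1cc[nH+][c-:5]1`, and between which labelled atoms?

Sorted by what happens to the bonds, this step stands with steps that start from one molecule, from two public data sets, recomputed at one level, in which likewise a carbon-nitrogen bond forms and a carbon-carbon bond breaks. The class takes in which changing bonds share an atom and leaves out all else in a structure; in size the members go up to 10 non-hydrogen atoms.

C9-N8 forms, C5-C9 breaks, and C9 is the atom that the two bonds share. The reactant is a neutral imidazole, a ring of five atoms, three of them carbons and two of them nitrogens, with one substituent. That substituent is an aminovinyl group, and its inner carbon is C9. In the reactant C9 has three partners: a methylene end through a double bond, the amino group through a single bond, and the ring atom C5 through a single bond. C5 is the ring carbon between the two nitrogens and carries no hydrogen. One of those nitrogens is N8, which carries neither a hydrogen nor a substituent; its other ring neighbour is a carbon bearing a hydrogen. The second nitrogen carries a hydrogen. The two remaining ring carbons are joined to each other, and each bears a hydrogen. C5 and N8 are bonded to each other, so C9 ends up on the ring neighbour of its former partner. In the product N8 bears the aminovinyl group, and C5 has only its two ring bonds. The drawing gives C5 a formal negative charge and the hydrogen-bearing nitrogen a formal positive charge.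

The two barriers are taken from the minimum at the reactant end of the path; one level serves throughout, B3LYP-D3(BJ)/def2-SVP, for geometries and harmonic frequencies too; free energies are for an ideal gas at 1 atm, 298.15 K; in this class one molecule passes through the saddle point. Three terms lead from the electronic barrier to the free energy of activation: zero-point energy, thermal enthalpy, and minus the temperature times the entropy, each as a change. The electronic barrier of this step, 83.9 kcal/mol, becomes 82.0 kcal/mol in free energy: the correction amounts to -1.9 kcal/mol. Counted over 250 of the class's steps, the correction has a median of -2.0 kcal/mol; the middle four fifths reach from -3.3 kcal/mol to -1.3 kcal/mol; the step told here lies inside that range. An estimate for a further step of the class: its electronic barrier with 2.0 kcal/mol taken off, give or take 1.3 kcal/mol; at least four counted steps in five bear that out. For this step the median correction gives 81.9 kcal/mol, the computed barrier 82.0 kcal/mol: a gap of 0.1 kcal/mol, inside the margin.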